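`C[Si](C)(C)[C:3]1=[CH:5][CH:7]=[CH:1][CH2:6][S:2]1>>C[Si](C)(C)[C:3](/[CH:5]=[CH:7]\[CH:1]=[CH2:6])=[S:2]`

`COC(=O)[C:3]1=[CH:5][CH:7]=[CH:1][CH2:6][S:2]1>>COC(=O)[C:3](/[CH:5]=[CH:7]\[CH:1]=[CH2:6])=[S:2]`

Taken from left to right as drawn, the one reaction is a six-electron ring opening of a 2H-thiopyran, in which the bond from sulfur to the saturated ring carbon breaks, to an open-chain thiocarbonyl compound with a cis middle double bond and so is the other.

The trimethylsilyl member and the methoxycarbonyl member share one skeleton. On the left-hand side of each stands a six-membered ring of one sulfur atom and five carbon atoms. Read round from sulfur, the ring atoms are S2, C3, C5, C7, C1 and C6, with double bonds at C5-C3 and C1-C7 and two hydrogens on C6. On the right-hand side the same atoms form an open chain in the same sequence, with S2 at one end and C6, a methylene end, at the other. The bonds change alike in both members. The S2-C6 bond is lost. S2-C3 rises to a double bond, C7-C5 rises to a double bond, and C6-C1 rises to a double bond. C5-C3 drops to a single bond, and C1-C7 drops to a single bond. The one group that is changed stands on C3: a trimethylsilyl group, bound through silicon, in the trimethylsilyl member, and a methoxycarbonyl group, bound through its carbonyl carbon, in the methoxycarbonyl member. On each side of both reactions this group sits directly on C3, an atom whose bonds change, and one bond away from S2 and C5.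

A difference of 1.0 kcal/mol or less is too close to call; above that, the lower reaction energy is the more negative or less positive one; the reaction energies compared are electronic ones, for the gas phase; at neither level is a structure relaxed again: reactants and products stand as optimised at B3LYP-D3(BJ)/def2-SVP; for both members the reaction energy is taken between the reactant and the product, each at its lowest located minimum, right-hand side less left-hand side.

For the reaction energy at B3LYP-D3(BJ)/def2-SVP the calculation returns 17.7 kcal/mol for the trimethylsilyl member and 19.2 kcal/mol for the methoxycarbonyl member; the difference comes to 1.5 kcal/mol, and the lower value belongs to the trimethylsilyl member.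

Taken at B3LYP-D3(BJ)/def2-TZVP, the reaction energy is 18.6 kcal/mol in the trimethylsilyl member's case and 19.9 kcal/mol in the methoxycarbonyl member's: the trimethylsilyl member is lower in reaction energy by 1.3 kcal/mol.

Run the methoxycarbonyl member's reaction forwards and the trimethylsilyl member's backwards, on paper: the energy of that exchange is the methoxycarbonyl member's reaction energy less the trimethylsilyl member's.

On going from B3LYP-D3(BJ)/def2-SVP to B3LYP-D3(BJ)/def2-TZVP the reaction energy of the trimethylsilyl member shifts by +0.9 kcal/mol, the one of the methoxycarbonyl member by +0.7 kcal/mol: the difference goes from +1.5 kcal/mol to +1.3 kcal/mol, a change of 0.2 kcal/mol.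

The count for this class covers 263 pairs built from 242 reactions: a reaction energy shifts by 0.6 kcal/mol in the median, a difference by 0.4 kcal/mol (sizes only); eight in ten differences change by 0.7 kcal/mol at most; ranking is possible at B3LYP-D3(BJ)/def2-SVP for 222 pairs: at B3LYP-D3(BJ)/def2-TZVP the ranking comes out the same in 216, opposite in none, too close to call in 6; that count includes this pair.

If the pair is a new one of this class, the difference at B3LYP-D3(BJ)/def2-SVP is kept as the estimate at B3LYP-D3(BJ)/def2-TZVP, with 0.7 kcal/mol either way covering eight cases out of ten; in 216 of the 222 ranked pairs the lower member stays the same; the 0.4 kcal/mol of a difference compares with 0.6 kcal/mol for a reaction energy on its own: larger, though not double; what is measured is the change of level, not the error of either level.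

For this pair the rule is off by 0.2 kcal/mol, a miss within the 0.7 kcal/mol that covers eight pairs in ten; the trimethylsilyl member stays the lower member, at B3LYP-D3(BJ)/def2-SVP and at B3LYP-D3(BJ)/def2-TZVP.

How often such an estimate holds was counted on some computed cases of the class; for further cases it may hold less often.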